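`CC(C)(C)[C:10]1=[CH:6][C@:1]2(Cl)[C:8](=O)[O:9][C@H:7]1[CH:2]=[CH:11]2>>O=[C:8]=[O:9].CC(C)(C)[c:10]1[cH:7][cH:2][cH:11][c:1](Cl)[cH:6]1`

`O=[C:8]1[O:9][C@H:7]2[CH:2]=[CH:11][C@:1]1(Cl)[CH:6]=[C:10]2c1ccccn1>>O=[C:8]=[O:9].Cl[c:1]1[cH:11][cH:2][cH:7][c:10](-c2ccccn2)[cH:6]1`

One class holds both reactions shown: taken from left to right as drawn, either one is a retro-Diels-Alder loss of carbon dioxide from the bicyclic adduct of a 2-pyrone and an alkyne.

In the tert-butyl member and the 2-pyridyl member alike, the left-hand side is one bicyclic molecule with bridgehead atoms C1 and C7, and C1 bears the chlorine. Three bridges join the bridgeheads: C6 and C10 linked by a double bond, C11 and C2 linked by a double bond, and the lactone unit of C8 and O9, with a carbonyl oxygen on C8. The right-hand side of each reaction is two molecules: carbon dioxide, made up of C8, O9 and that carbonyl oxygen, and a chlorobenzene carrying the member's group. Two bonds are gone on the right-hand side, C1-C8 and C7-O9, and C8-O9 rises to a double bond. The atoms C1, C6, C10, C7, C2 and C11 make up the benzene ring: C1-C6, C1-C11, C2-C7 and C7-C10 gain double-bond character, and C6-C10 and C11-C2, drawn double on the left-hand side, are bonds of that ring. The one group that is changed stands on C10 on both sides of each reaction: a tert-butyl group in the tert-butyl member, and in the 2-pyridyl member a 2-pyridyl group, bonded through the ring carbon next to its nitrogen. C10 is an end of C6-C10 and C7-C10, and its neighbour C7 is an end of the lost C7-O9; C6 lies between C10 and C1, the atom that loses C1-C8.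

Structures are not part of the comparison: reactants and products are the gas-phase ones in both media; what is compared throughout is the electronic reaction energy at B3LYP-D3(BJ)/def2-SVP; a reaction energy is, for both members, the difference between the separate, relaxed molecules of the two sides, left-hand side subtracted from right-hand side; lower means further towards the negative; at 1.0 kcal/mol or less apart, two reaction energies are too close to call.

The reaction energies in the gas phase are -49.1 kcal/mol (the tert-butyl member) and -50.0 kcal/mol (the 2-pyridyl member), 0.9 kcal/mol from each other: no lower member is named.

The tert-butyl member's reaction energy in a conductor-like polarizable continuum model of toluene amounts to -47.3 kcal/mol, the 2-pyridyl member's to -48.5 kcal/mol: the 2-pyridyl member is lower in reaction energy by 1.2 kcal/mol.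

The 2-pyridyl member's reaction energy less the tert-butyl member's equals the energy of an exchange on paper, in which the 2-pyridyl member's reaction runs forwards and the tert-butyl member's backwards.

From the gas phase to the conductor-like model of toluene, +1.8 kcal/mol is the shift of the tert-butyl member's reaction energy and +1.5 kcal/mol that of the 2-pyridyl member's; that takes the difference from -0.9 kcal/mol to -1.2 kcal/mol: a change of 0.3 kcal/mol.

In this class, where 326 pairs of 245 reactions are counted, a pair's difference changes by a median of 0.1 kcal/mol, against 1.6 kcal/mol for a reaction energy alone, both as sizes; in eight pairs out of ten the change is 0.3 kcal/mol or less; of 247 pairs with a lower member in the gas phase, that member is still the lower in the conductor-like model of toluene in 239, the other one in none, and the call is too close in 8; this pair is one of the pairs counted for the class.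

Looking ahead to the next pair of this class, the difference in the conductor-like model of toluene can be put equal to the one in the gas phase, a rule that is off by 0.3 kcal/mol or less eight times out of ten; the lower member stays the lower in 239 of 247 pairs that can be ranked; one reaction energy alone shifts by 1.6 kcal/mol in the median, at least double the 0.1 kcal/mol of a difference; whether the continuum model is right in itself, these counts do not say.

This pair's own difference changes by 0.3 kcal/mol between the two settings, within the rule's 0.3 kcal/mol; the call is too close in the gas phase; in the conductor-like model of toluene the lower reaction energy belongs to the 2-pyridyl member.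

How often such an estimate holds was counted on some computed cases of the class; for further cases it may hold less often.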